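`Fc1cc(F)cc([C:4]#[N+:8][CH2-:5])c1.CCC[C:1]#[N:6]`

Both reactions start from the same molecule, `Fc1cc(F)cc([C:4]#[N+:8][CH2-:5])c1`, in which N8 stands between C4, the carbon that carries the difluorophenyl ring, and the methylene end C5. In both, a nitrile joins this molecule, and C4-C1 and C5-N6 form in the same step. With the propyl nitrile the reaction is drawn as `Fc1cc(F)cc([C:4]#[N+:8][CH2-:5])c1.CCC[C:1]#[N:6]>>CCC[C:1]1=[N:6][CH2:5][N:8]=[C:4]1c1cc(F)cc(F)c1`.

What differs between the two? The group on C1: a propyl group in `CCC[C:1]#[N:6]`, a trifluoromethyl group in `[N:6]#[C:1]C(F)(F)F`. C1 is itself an atom that takes on a new bond. The change therefore sits directly on a reacting atom.

What does this one change do to the barrier? Unless something else is named, an energy here is an electronic energy at ωB97M-V/def2-TZVP on geometries from B3LYP-D3(BJ)/def2-SVP in the gas phase and a barrier is counted from the separated molecules. In the calculation, from the trifluoromethyl member to the propyl member the barrier in electronic energy above the separated molecules at ωB97M-V/def2-TZVP//B3LYP-D3(BJ)/def2-SVP in the gas phase goes up by 10.0 kcal/mol, from -1.4 kcal/mol to 8.6 kcal/mol.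

How far has each reaction come at its transition state? Charges are IAO charges and bond orders are Wiberg bond orders in the IAO basis, at B3LYP-D3(BJ)/def2-SVP. Computed for this pair, the transition state is early in both members, and the mean share of their change in bond order that the two forming bonds have made at the transition state of the propyl member, 24%, is larger than that at the transition state of the trifluoromethyl member, 18%.

How do the two new bonds divide that change? The question begins at C4-C1, the bond on the changed atom, and then turns to C5-N6. For these two bonds, C4-C1 and C5-N6 are about equally far along at the transition state of the propyl member, and the synchronicity at the transition state of the propyl member, 0.92, is larger than that at the transition state of the trifluoromethyl member, 0.77.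

Where does each step end? Both products hold a new ring, with C1 double-bonded to N6, C4 double-bonded to N8, and C5 between the two nitrogens. By the calculation, the reaction energy in electronic energy between the separate, relaxed molecules of the two sides at ωB97M-V/def2-TZVP//B3LYP-D3(BJ)/def2-SVP in the gas phase for the trifluoromethyl member, -73.2 kcal/mol, is lower than that for the propyl member, -62.4 kcal/mol.

Which charges sit on the reacting atoms at the transition states? C1 carries the changed group, and here the charge on C1 at the transition state of the propyl member, 0.10 e, is more positive than that at the transition state of the trifluoromethyl member, 0.03 e. At C4, the atom that bonds to C1, the charge on C4 at the transition state of the trifluoromethyl member, 0.01 e, and that at the transition state of the propyl member, -0.01 e, are about the same. N6 is the nitrile nitrogen that bonds to C5, and there the charge on N6 at the transition state of the trifluoromethyl member, -0.26 e, is more positive than that at the transition state of the propyl member, -0.31 e.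

Does the charge on N6 go along with the barrier in this pair?

In this pair the lower barrier in electronic energy above the separated molecules at ωB97M-V/def2-TZVP//B3LYP-D3(BJ)/def2-SVP in the gas phase goes with the less negative charge on N6 at the transition state.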